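In `C=C/[CH:5]=[N+:2](/C)[O-:8].CCS(=O)(=O)[C:6]#[N:4]>>C=C[C@H:5]1[N:2](C)[O:8][C:6](S(=O)(=O)CC)=[N:4]1` the bonds to be made are C5-N4 and O8-C6, and no pair of atoms bonded on the left stands unbonded on the right. The step drawn here, read from left to right, is a 1,3-dipolar cycloaddition of a nitrone to a nitrile. On the left stand two molecules. One is an open chain in which C5 is joined by a double bond to N2; N2 carries a methyl group and O8, with a formal positive charge on N2 and a formal negative charge on O8. C5 bears one hydrogen and a vinyl group. The other molecule has a triple bond between C6 and N4, and C6 is attached to the sulfur of an ethylsulfonyl group. On the right stands one molecule, a ring of five atoms in the sequence C5, N2, O8, C6, N4. In it, C5-N2 drops to a single bond and N4-C6 is drawn as a double bond. N2 and O8 carry no formal charge on this side. C5, bonded to N2, N4, the vinyl group and its hydrogen, is a stereocentre, drawn in one configuration. N4 bears no substituent. By reaction energy is meant the difference between the separate, relaxed molecules of the two sides; electronic energies in the gas phase are used throughout; one set of geometries, optimised at B3LYP-D3(BJ)/def2-SVP, serves both levels. The reaction energy of this step is -26.6 kcal/mol at B3LYP-D3(BJ)/def2-SVP, -19.1 kcal/mol at B3LYP-D3(BJ)/def2-TZVP; that is a shift of +7.5 kcal/mol. Within the class, over 67 counted steps, the shift has its median at +7.3 kcal/mol; +6.0 kcal/mol to +8.2 kcal/mol holds eight of ten; this step is among those counted and lies inside that span. For a further step of this class, the class's rule gives its reaction energy at B3LYP-D3(BJ)/def2-TZVP as the one at B3LYP-D3(BJ)/def2-SVP plus 7.3 kcal/mol, give or take 1.3 kcal/mol (how far the span above reaches from its median); that margin is on the change of level alone. On this step: -26.6 kcal/mol plus 7.3 kcal/mol gives -19.3 kcal/mol; at B3LYP-D3(BJ)/def2-TZVP the calculation gives -19.1 kcal/mol; the difference, 0.2 kcal/mol, is inside the margin.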